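How high is the barrier of the step `C[C:8](C(F)F)=[CH2:3].CC(C)[C:10](=[O:4])[O:2][OH:6]>>C[C@@:8]1(C(F)F)[CH2:3][O:6]1.CC(C)[C:10]([OH:4])=[O:2]`, and what does that number depend on?

C8 carries a methyl group and a difluoromethyl group, and its double bond runs to the methylene end C3. In the peracid, O6 bears H6 and is joined to O2; O2 sits on C10, which also carries O4 and an isopropyl group. C3-O6, C8-O6 and H6-O4 form, while O6-H6 and O6-O2 break. C3-C8 drops to a single bond, O2-C10 rises to a double bond and C10-O4 drops to a single bond. The step drawn here, read from left to right, is an epoxidation of an alkene by a peracid (the Prilezhaev reaction).

From the structures one would expect an electrophilic attack on the double bond. The substitution at C8 should by itself make that bond a better nucleophile. The forecaster reasoned that the two fluorines would pull electron density away from C8. It reasoned that this pull should partly cancel the effect of the methyl group. The barrier should then be a little higher than for an electron-rich alkene. The forecaster reasoned that a weak oxygen-oxygen bond and a carbon-carbon pi bond would give way to two carbon-oxygen bonds and the strong carbonyl of the acid. It expected the three-membered ring to cost back a portion of that gain. The net change should be strongly downhill.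

Before any number, the convention: unless something else is named, an energy here is an electronic energy at ωB97M-V/def2-TZVP on geometries from B3LYP-D3(BJ)/def2-SVP in the gas phase and a barrier is counted from the separated molecules. The calculation places the saddle point at a 25.8 kcal/mol barrier above the separated molecules, in electronic energy at ωB97M-V/def2-TZVP//B3LYP-D3(BJ)/def2-SVP in the gas phase. The blind forecast of 17.0 kcal/mol for the barrier in electronic energy above the separated molecules at ωB97M-V/def2-TZVP//B3LYP-D3(BJ)/def2-SVP in the gas phase turned out 8.8 kcal/mol too low.

Zero-point energy comes next: going from electronic energy to electronic energy with zero-point energy at B3LYP-D3(BJ)/def2-SVP in the gas phase moves the barrier, counted from the separated molecules, by 0.5 kcal/mol: the two values count as about the same. Enthalpy brings a 25.4 kcal/mol barrier above the separated molecules, in enthalpy at ωB97M-V/def2-TZVP//B3LYP-D3(BJ)/def2-SVP in the gas phase. The free energy stands at a 36.3 kcal/mol barrier above the separated molecules, in free energy (harmonic, 1 atm) at ωB97M-V/def2-TZVP//B3LYP-D3(BJ)/def2-SVP in the gas phase. Treating the low modes separately brings a 38.1 kcal/mol barrier above the separated molecules, in free energy (low modes after Grimme, 1 atm) at ωB97M-V/def2-TZVP//B3LYP-D3(BJ)/def2-SVP in the gas phase.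

A standard state names the reference to which a free energy refers, a pressure for a gas and a molarity for a dissolved species. Changing that reference, the harmonic treatment yields a 34.4 kcal/mol barrier above the separated molecules, in free energy (harmonic, 1 M) at ωB97M-V/def2-TZVP//B3LYP-D3(BJ)/def2-SVP in the gas phase. The low-mode treatment yields a 36.2 kcal/mol barrier above the separated molecules, in free energy (low modes after Grimme, 1 M) at ωB97M-V/def2-TZVP//B3LYP-D3(BJ)/def2-SVP in the gas phase.

All of these count from the separated molecules. The two partners also form a complex, and the count can begin there. That zero yields a 31.5 kcal/mol barrier above the complex of the two partners, in electronic energy at ωB97M-V/def2-TZVP//B3LYP-D3(BJ)/def2-SVP in the gas phase. For the free energy, the same zero yields a 30.4 kcal/mol barrier above the complex of the two partners, in free energy (harmonic, 1 atm) at ωB97M-V/def2-TZVP//B3LYP-D3(BJ)/def2-SVP in the gas phase. Counted from the complex of the two partners the barrier in electronic energy at B3LYP-D3(BJ)/def2-SVP in the gas phase is 9.2 kcal/mol higher than counted from the separated molecules. One caution: in a basis of this size each partner borrows the other's basis functions once the two are close, which lowers the complex and the transition state by a few kcal/mol against the separated molecules (basis-set superposition).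

The path ends with a -50.2 kcal/mol reaction energy between the minima at the two ends of the path, in electronic energy at B3LYP-D3(BJ)/def2-SVP in the gas phase. The step also shows a -51.0 kcal/mol reaction energy between the minima at the two ends of the path, in electronic energy at ωB97M-V/def2-TZVP//B3LYP-D3(BJ)/def2-SVP in the gas phase. The two sides have a -49.8 kcal/mol reaction energy between the separate, relaxed molecules of the two sides, in electronic energy at ωB97M-V/def2-TZVP//B3LYP-D3(BJ)/def2-SVP in the gas phase. As for the balance of the step, the blind forecast of -58.0 kcal/mol for the reaction energy in electronic energy between the separate, relaxed molecules of the two sides at ωB97M-V/def2-TZVP//B3LYP-D3(BJ)/def2-SVP in the gas phase turned out 8.2 kcal/mol too low.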